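`CO[C:8]1=[CH:11][C@H:2]2[O:5][C:1](=O)[C@@H:7]1[C:6](OC)=[C:3]2C>>CO[c:8]1[cH:11][cH:2][c:3](C)[c:6](OC)[cH:7]1.O=[C:1]=[O:5]`

`CO[C:6]1=[C:3](C)[C@H:2]2[CH:11]=[C:8](C(F)(F)F)[C@@H:7]1[C:1](=O)[O:5]2>>O=[C:1]=[O:5].CO[c:6]1[cH:7][c:8](C(F)(F)F)[cH:11][cH:2][c:3]1C`

Taken from left to right as drawn, the one reaction is a retro-Diels-Alder loss of carbon dioxide from the bicyclic adduct of a 2-pyrone and an alkyne and so is the other.

The one change between the two structures is the group on C8: a methoxy group in the methoxy member, a trifluoromethyl group in the trifluoromethyl member. Left-hand side, in each: one molecule, a bicyclic lactone. Its six-membered carbocycle runs C2, C3, C6, C7, C8, C11, with double bonds C8-C11 and C6-C3, and the bridge O5-C1 spans C2 and C7, with a carbonyl oxygen on C1. Right-hand side, in each: two molecules, carbon dioxide and a benzene ring made of those six carbons. In the methoxy member that ring carries methoxy groups on C6 and C8 and a methyl group on C3. In the trifluoromethyl member it carries a methoxy group on C6, the trifluoromethyl group on C8 and a methyl group on C3.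

Two bonds are gone on the right in both members: C7-C1 and C2-O5. The right-hand side has no bond between atoms that are unbonded on the left. C1-O5 rises to a double bond in carbon dioxide. C7-C8, C7-C6, C11-C2 and C2-C3 gain double-bond character as bonds of the benzene ring. C8-C11 and C6-C3 are drawn double on the left and are ring bonds of the benzene on the right.

C8 itself belongs to neither broken bond. On the left it is bonded to C7, one end of the broken C7-C1, and lies two bonds from C2 through C11. On the right the group sits on C8 as a benzene ring carbon between C7 and C11.

For both members the reaction energy is taken between the separate, relaxed molecules of the two sides, right-hand side less left-hand side; the same structures, those optimised in the gas phase, are used in both media; a difference of 1.0 kcal/mol or less is too close to call; above that, the lower reaction energy is the more negative or less positive one; only the medium changes; the reaction energies stay electronic and at B3LYP-D3(BJ)/def2-SVP.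

In the gas phase the reaction energy of the methoxy member is -46.6 kcal/mol and that of the trifluoromethyl member -48.9 kcal/mol; the two differ by 2.3 kcal/mol, with the trifluoromethyl member the lower.

The methoxy member's reaction energy in a conductor-like polarizable continuum model of toluene amounts to -44.9 kcal/mol, the trifluoromethyl member's to -47.3 kcal/mol; the difference comes to 2.4 kcal/mol, and the lower value belongs to the trifluoromethyl member.

The trifluoromethyl member's reaction energy less the methoxy member's equals the energy of an exchange on paper, in which the trifluoromethyl member's reaction runs forwards and the methoxy member's backwards.

The shifts from the gas phase to the conductor-like model of toluene are +1.7 kcal/mol (the methoxy member) and +1.6 kcal/mol (the trifluoromethyl member): the difference goes from -2.3 kcal/mol to -2.4 kcal/mol, a change of 0.1 kcal/mol.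

The count for this class covers 326 pairs built from 245 reactions: the median sizes are 1.6 kcal/mol for the shift of a reaction energy and 0.1 kcal/mol for the change of a difference; in eight pairs out of ten the change stays at 0.3 kcal/mol or less; ranking is possible in the gas phase for 247 pairs: in the conductor-like model of toluene the ranking comes out the same in 239, opposite in none, too close to call in 8; this pair was itself counted.

If a further pair from the class is to be judged, the difference in the gas phase is kept as the estimate in the conductor-like model of toluene, with 0.3 kcal/mol either way covering eight cases out of ten; the lower member stays the lower in 239 of 247 pairs that can be ranked; the 0.1 kcal/mol of a difference compares with 1.6 kcal/mol for a reaction energy on its own: at least double; whether the continuum model is right in itself, these counts do not say.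

In this pair the difference changes by 0.1 kcal/mol, within the rule's 0.3 kcal/mol; the ranking is the same both times: the trifluoromethyl member lies lower in the gas phase and in the conductor-like model of toluene.

How often such an estimate holds was counted on some computed cases of the class; for further cases it may hold less often.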